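`CO[C:9]([CH:8]=[CH2:3])=[CH2:1].C[C:4](C(=O)C(F)(F)F)=[CH2:2]`

Which number do I quote when someone asks how high the barrier of this step is?

Let us start with the bonds to be made, C3-C4 and C1-C2, in the reaction `CO[C:9]([CH:8]=[CH2:3])=[CH2:1].C[C:4](C(=O)C(F)(F)F)=[CH2:2]>>CO[C:9]1=[CH:8][CH2:3][C@@:4](C)(C(=O)C(F)(F)F)[CH2:2][CH2:1]1`. As drawn, from left to right, this step is a Diels-Alder reaction. In the same step C8-C9 rises to a double bond, C3-C8 drops to a single bond, C9-C1 drops to a single bond and C4-C2 drops to a single bond. The methoxy group stays on C9, and the methyl and trifluoroacetyl groups stay on C4. The atoms C1, C2, C3, C4, C8 and C9 end up in a six-membered ring in the product. The transition state we are talking about is endo, with the trifluoroacetyl carbonyl group s-cis to the reacting C4-C2 double bond.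

One and the same saddle point can be quoted as several numbers, all of them correct. Which kind of energy is meant? From which starting point is it counted? How far apart do the resulting numbers lie?

Let us fix a convention before we look at any value. Unless something else is named, barriers are counted from the separated molecules and given in electronic energy, in the gas phase, at ωB97M-V/def2-TZVP//B3LYP-D3(BJ)/def2-SVP. On that footing the calculation gives the step a barrier that comes to 12.9 kcal/mol in electronic energy above the separated molecules at ωB97M-V/def2-TZVP//B3LYP-D3(BJ)/def2-SVP in the gas phase.

Now we can go from one kind of energy to the next. Zero-point energy is the vibrational energy that every molecule retains in its lowest vibrational state. Once that term is counted, the step shows a barrier that comes to 14.5 kcal/mol in electronic energy with zero-point energy above the separated molecules at ωB97M-V/def2-TZVP//B3LYP-D3(BJ)/def2-SVP in the gas phase. Enthalpy is the next kind, and here the computed step has a barrier that comes to 13.9 kcal/mol in enthalpy above the separated molecules at ωB97M-V/def2-TZVP//B3LYP-D3(BJ)/def2-SVP in the gas phase. Free energy comes after it, and the calculated step carries a barrier that comes to 28.5 kcal/mol in free energy (harmonic, 1 atm) above the separated molecules at ωB97M-V/def2-TZVP//B3LYP-D3(BJ)/def2-SVP in the gas phase.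

Two settings remain within free energy: the treatment of the low modes and the standard state. Taking the low modes first, the step has a barrier that comes to 28.8 kcal/mol in free energy (low modes after Grimme, 1 atm) above the separated molecules at ωB97M-V/def2-TZVP//B3LYP-D3(BJ)/def2-SVP in the gas phase. Taking the standard state next, the step has a barrier that comes to 26.6 kcal/mol in free energy (harmonic, 1 M) above the separated molecules at ωB97M-V/def2-TZVP//B3LYP-D3(BJ)/def2-SVP in the gas phase. With both settings changed at once, the calculation arrives at a barrier that comes to 26.9 kcal/mol in free energy (low modes after Grimme, 1 M) above the separated molecules at ωB97M-V/def2-TZVP//B3LYP-D3(BJ)/def2-SVP in the gas phase.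

Up to here, every count has started from the separated molecules. Where else can it start? The two partners also form a complex at the reactant end of the path, and that minimum is a starting point of its own. Counted from there, the step has a barrier that comes to 10.0 kcal/mol in electronic energy above the complex of the two partners at ωB97M-V/def2-TZVP//B3LYP-D3(BJ)/def2-SVP in the gas phase. In free energy, the same starting point gives a barrier that comes to 13.5 kcal/mol in free energy (harmonic, 1 atm) above the complex of the two partners at ωB97M-V/def2-TZVP//B3LYP-D3(BJ)/def2-SVP in the gas phase.

How far apart do the two zeros lie? The barrier in electronic energy at B3LYP-D3(BJ)/def2-SVP in the gas phase counted from the complex of the two partners and that counted from the separated molecules lie 0.9 kcal/mol apart, which counts as about the same. The depth of the complex is no sharp number here: in a double-zeta basis close partners borrow each other's basis functions, and that lowers both the complex and the transition state by a few kcal/mol against the separated molecules.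

Where does the step lead? The path closes with a reaction energy of -37.6 kcal/mol in electronic energy between the minima at the two ends of the path at B3LYP-D3(BJ)/def2-SVP in the gas phase. The step has a reaction energy of -42.2 kcal/mol in electronic energy between the minima at the two ends of the path at ωB97M-V/def2-TZVP//B3LYP-D3(BJ)/def2-SVP in the gas phase.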